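`CO[c:5]1[cH:6][cH:1]o[cH:4]1.CO/[CH:7]=[CH:2]/C#N`

I start with the ring of atoms in which the bonds change. At the saddle point the reacting atoms C1, C2, C7, C4, C5 and C6 form a ring of six. Four of them come from the furan `CO[c:5]1[cH:6][cH:1]o[cH:4]1`, two from the alkene `CO/[CH:7]=[CH:2]/C#N`. I read the connections off the labels. C1 and C4 are the two carbons next to the ring oxygen. C5 bears the methoxy group. C6 lies between C5 and C1. In the alkene, C2 bears the cyano group and C7 bears the other methoxy group.

Now the bonds. C1-C2 forms. C4-C7 forms. C1-C6 drops to a single bond, and C5-C4 drops to a single bond. C6-C5 rises to a double bond. C2-C7 drops to a single bond. The product is `CO[C:5]1=[CH:6][C@@H:1]2O[C@H:4]1[C@H:7](OC)[C@H:2]2C#N`, with the oxygen as a bridge between C1 and C4. The approach is exo.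

That settles the step. I turn to energies, and I fix my convention at this point: the level is B3LYP-D3(BJ)/def2-SVP in the gas phase and the energies are given in electronic energy, unless something else is named; a barrier is counted from the separated molecules. How high is the climb at the level that found the geometry? The optimised structures yield a barrier of 20.1 kcal/mol in electronic energy above the separated molecules at B3LYP-D3(BJ)/def2-SVP in the gas phase. Across the whole step I get a -8.2 kcal/mol reaction energy in electronic energy between the separate, relaxed molecules of the two sides at B3LYP-D3(BJ)/def2-SVP in the gas phase.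

What does the number become at the other levels? Saddle point and minima stay as optimised; every other level is a single point on them. I go name by name.

I keep the name and change the basis set. The calculation finds a barrier of 24.6 kcal/mol in electronic energy above the separated molecules at B3LYP-D3(BJ)/def2-TZVP//B3LYP-D3(BJ)/def2-SVP in the gas phase. As for the shift, set against B3LYP-D3(BJ)/def2-SVP, B3LYP-D3(BJ)/def2-TZVP//B3LYP-D3(BJ)/def2-SVP raises the barrier, counted from the separated molecules, by 4.5 kcal/mol, both in electronic energy in the gas phase. The step as a whole has a -3.9 kcal/mol reaction energy in electronic energy between the separate, relaxed molecules of the two sides at B3LYP-D3(BJ)/def2-TZVP//B3LYP-D3(BJ)/def2-SVP in the gas phase.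

Next name, back to the basis set of the geometry. Here I read a barrier of 16.4 kcal/mol in electronic energy above the separated molecules at PBE0-D3(BJ)/def2-SVP//B3LYP-D3(BJ)/def2-SVP in the gas phase. Set against B3LYP-D3(BJ)/def2-SVP, PBE0-D3(BJ)/def2-SVP//B3LYP-D3(BJ)/def2-SVP lowers the barrier, counted from the separated molecules, by 3.7 kcal/mol, both in electronic energy in the gas phase. With it comes a -16.8 kcal/mol reaction energy in electronic energy between the separate, relaxed molecules of the two sides at PBE0-D3(BJ)/def2-SVP//B3LYP-D3(BJ)/def2-SVP in the gas phase.

The same name with the other basis set. This single point returns a barrier of 20.1 kcal/mol in electronic energy above the separated molecules at PBE0-D3(BJ)/def2-TZVP//B3LYP-D3(BJ)/def2-SVP in the gas phase. Set against B3LYP-D3(BJ)/def2-SVP, PBE0-D3(BJ)/def2-TZVP//B3LYP-D3(BJ)/def2-SVP moves the barrier, counted from the separated molecules, by 0.1 kcal/mol, which counts as about the same, both in electronic energy in the gas phase. Beside it stands a -13.7 kcal/mol reaction energy in electronic energy between the separate, relaxed molecules of the two sides at PBE0-D3(BJ)/def2-TZVP//B3LYP-D3(BJ)/def2-SVP in the gas phase.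

Two names remain. I take the one in the geometry's basis set next. It has a barrier of 21.5 kcal/mol in electronic energy above the separated molecules at ωB97X-D/def2-SVP//B3LYP-D3(BJ)/def2-SVP in the gas phase. Set against B3LYP-D3(BJ)/def2-SVP, ωB97X-D/def2-SVP//B3LYP-D3(BJ)/def2-SVP raises the barrier, counted from the separated molecules, by 1.4 kcal/mol, both in electronic energy in the gas phase. For the step I note a -14.3 kcal/mol reaction energy in electronic energy between the separate, relaxed molecules of the two sides at ωB97X-D/def2-SVP//B3LYP-D3(BJ)/def2-SVP in the gas phase.

Then the remaining level. The computed value is a barrier of 23.6 kcal/mol in electronic energy above the separated molecules at ωB97M-V/def2-TZVP//B3LYP-D3(BJ)/def2-SVP in the gas phase. The step comes with a -14.3 kcal/mol reaction energy in electronic energy between the separate, relaxed molecules of the two sides at ωB97M-V/def2-TZVP//B3LYP-D3(BJ)/def2-SVP in the gas phase. And the shift: set against B3LYP-D3(BJ)/def2-SVP, ωB97M-V/def2-TZVP//B3LYP-D3(BJ)/def2-SVP raises the barrier, counted from the separated molecules, by 3.5 kcal/mol, both in electronic energy in the gas phase.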